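Start with the drawing of `CO[C@H:3]1[CH:1]=[C:2](C2CC2)[C:7]1=O`. It is a four-membered ring with a ketone carbon, C7, and a double bond between C1 and C2. C3 stands next to the ketone carbon and carries a methoxy group and a hydrogen. C2 stands on the other side of C7 and carries a cyclopropyl group. C1 carries only a hydrogen.

Opening this ring means that C7-C3 breaks. C7-C2 rises to a double bond, and this gives the ketene end of the product. C1-C3 rises to a double bond, and C2-C1 drops to a single bond. That list of bond changes is the same on both paths. Both products also keep the cyclopropyl group on C2 and the methoxy group on C3. What tells them apart is the geometry of the new alkene between C3 and C1. One path ends in the Z-alkene `CO/C=C\C(=C=O)C1CC1`, the other in the E-alkene `CO/C=C/C(=C=O)C1CC1`.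

What can a chemist tell from the drawings alone? For a forecaster working blind, the question was what the methoxy group would do as the ring opened. The forecaster pictured the methoxy group swinging outward on the way to the E-alkene and inward on the way to the Z-alkene. The forecaster reasoned that an oxygen lone pair would feed into the breaking bond on the outward swing. It reasoned that the inward swing would push that lone pair against the electrons of the breaking bond and the forming ketene. It argued that the inward swing would also press the methoxy group against C2 and its cyclopropyl group. The forecaster expected that the E-alkene path would have the lower barrier, and it guessed a figure for the gap.

First the ground rules for the energies: unless something else is named, an energy here is an electronic energy at ωB97M-V/def2-TZVP on geometries from B3LYP-D3(BJ)/def2-SVP in the gas phase, and a barrier is counted from the reactant at its lowest located minimum. On the order of the two barriers, the blind forecast that the E-alkene path would have the lower barrier holds: the barrier in electronic energy above the reactant at its lowest located minimum at ωB97M-V/def2-TZVP//B3LYP-D3(BJ)/def2-SVP in the gas phase on the E-alkene path, 26.6 kcal/mol, is lower than that on the Z-alkene path, 38.2 kcal/mol. The blind forecast of 5.0 kcal/mol for the gap by which the E-alkene path would lie below the other, both barriers taken in electronic energy above the reactant at its lowest located minimum at ωB97M-V/def2-TZVP//B3LYP-D3(BJ)/def2-SVP in the gas phase, came out 6.6 kcal/mol too small.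

Taken straight from the computed barriers, the barrier in electronic energy above the reactant at its lowest located minimum at ωB97M-V/def2-TZVP//B3LYP-D3(BJ)/def2-SVP in the gas phase of the Z-alkene path lies 11.6 kcal/mol above that of the E-alkene path. The E-alkene path is favoured over the Z-alkene path, of the paths computed.

What do the two transition states look like? For the charges further on, by bond order is meant the Wiberg bond order in the IAO basis, by charge the IAO charge, at B3LYP-D3(BJ)/def2-SVP. The bond to watch is the one that breaks: C7-C3 at the Z-alkene transition state, 2.15 Å, is longer than that bond at the E-alkene transition state, 2.10 Å. In terms of position along the path, the transition state is central in both paths. And what of the atoms at the two ends of the breaking bond? Here the two paths are about the same in the charge on C7 and the charge on C3, all at the transition state.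

Now the products, with the ring open on each path: the reaction energy in electronic energy between the separate, relaxed molecules of the two sides at ωB97M-V/def2-TZVP//B3LYP-D3(BJ)/def2-SVP in the gas phase on the E-alkene path, -1.7 kcal/mol, and that on the Z-alkene path, -1.6 kcal/mol, are about the same.

One final check on how much the gap hangs on the method: the barrier in electronic energy above the reactant at its lowest located minimum at B3LYP-D3(BJ)/def2-SVP in the gas phase on the Z-alkene path, 32.9 kcal/mol, is higher than that on the E-alkene path, 22.3 kcal/mol.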